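Let's begin at the reactant end of the path, where you have two separate molecules and every bond stands as drawn. The reaction as drawn runs `C[C:8]#[N+:4][CH2-:2].C[C:6]#[C:5]c1cccnc1>>C[C:8]1=[N:4][CH2:2][C:5](c2cccnc2)=[C:6]1C`. What kind of step is this? The step drawn here, read from left to right, is a 1,3-dipolar cycloaddition of a nitrile ylide to an alkyne.

Take the two molecules one at a time. One is `C[C:8]#[N+:4][CH2-:2]`. In it, C2 is a methylene end with a formal negative charge, N4 has a formal positive charge, and C8 holds a methyl group and is joined to N4 by a triple bond. That gives you a chain of three atoms, C2, N4 and C8, with a carbon at each end. The other molecule is `C[C:6]#[C:5]c1cccnc1`. Here C6 holds a methyl group, C5 holds the pyridine ring, and C6-C5 is drawn as a triple bond.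

Now read across the arrow to `C[C:8]1=[N:4][CH2:2][C:5](c2cccnc2)=[C:6]1C`. Two bonds form, C8-C6 and C2-C5. So C8 meets the carbon with the methyl group, and the methylene end C2 meets the carbon with the pyridine ring. The product holds a five-membered ring of four carbons and one nitrogen. Walk round it and you pass C8, N4, C2, C5 and C6. On this side of the arrow, C6-C5 and C8-N4 are drawn as double bonds, and N4 and C2 carry no formal charge.

You need two conventions for what comes next. Unless something else is named, an energy here is an electronic energy at B3LYP-D3(BJ)/def2-SVP in the gas phase, and a barrier is counted from the complex of the two partners. Likewise, by bond order is meant the Wiberg bond order in the IAO basis, by charge the IAO charge.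

Now keep your eye on C8 and C6, and on C2 and C5. Where does the transition state lie? The transition state comes at 29% of the stretch of the path in which the bonds change. At 29% of the stretch of the path in which the bonds change the electronic energy at B3LYP-D3(BJ)/def2-SVP in the gas phase is 11.7 kcal/mol above the complex of the two partners, with C8-C6 at 2.34 Å (bond order 0.24), C2-C5 at 2.61 Å (0.16). How high is that climb? The calculation gives an 11.7 kcal/mol barrier in electronic energy above the complex of the two partners at B3LYP-D3(BJ)/def2-SVP in the gas phase. Right next to it stands a 13.7 kcal/mol barrier in electronic energy above the complex of the two partners at ωB97M-V/def2-TZVP//B3LYP-D3(BJ)/def2-SVP in the gas phase. And how far have the two forming bonds come at the transition state? The two forming bonds have made 19% of their change in bond order at the transition state, on average: by that measure (under 40% early, over 60% late) it is early; where it lies on the way, in per cent of the stretch, is another measure. Along the path the bonds change in one stage.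

Now go on along the path and look again at C8-C6 and C2-C5. At 75% of the stretch of the path in which the bonds change the electronic energy at B3LYP-D3(BJ)/def2-SVP in the gas phase is 26.4 kcal/mol below the complex of the two partners, with C8-C6 at 1.80 Å (bond order 0.84), C2-C5 at 1.97 Å (0.74). Mind you, the point at 75% of that stretch is not the path's end: its energy stands 58.7 kcal/mol above the minimum at the product end of the path. The step as a whole has a -85.1 kcal/mol reaction energy in electronic energy between the minima at the two ends of the path at B3LYP-D3(BJ)/def2-SVP in the gas phase.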